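On seeing `c1coc([C:9]#[CH:7])c1.C[BH:8]C>>C[B:8](C)/[CH:7]=[CH:9]/c1ccco1`, the forecaster thought of boron as an electron-deficient centre and of the alkyne pi cloud as nucleophilic. The step drawn here, read from left to right, is a hydroboration of an alkyne by a free monomeric borane, boron and hydrogen adding to one side over four centres. Partner A is `[CH:7]#[C:9]c1ccco1`, which bears C7 and C9, and partner B is `C[BH:8]C`, which bears H8 and B8.

Read the drawing with me before we go on. C7 is the terminal carbon of the triple bond, and C9 is the carbon that carries the furan ring. B8 carries two methyl groups and H8. C7-B8 forms, C9-H8 forms and B8-H8 breaks. None of these bonds lies in the five-membered ring.

What would you forecast from the drawing alone? The forecaster pictured the empty boron orbital engaging the pi bond at the start, in a complex of the two partners. The forecaster reasoned that boron would slide toward C7 from that complex, and that H8 would bend toward C9. The forecaster argued that C7-B8 should develop ahead of C9-H8 because of the pull between boron and the pi cloud. C7-B8 should then be moderately short at the transition state, though it should still be stretched beyond its final single-bond length. C9-H8 should still be long, with H8 largely on boron, since the transfer of the hydrogen would lag. And the height of the climb? The forecaster reasoned that the furan ring should not raise it much, since the ring would stabilise the partial positive charge building at C9. The forecaster guessed one figure for that climb from the complex and one length for each forming bond. The forecaster concluded that the transition state should be early, with the alkyne only slightly bent and B8-H8 only partly stretched.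

Now turn to the calculation. What sort of path do you get? The path has a single stage, and the saddle point on it has a single imaginary frequency of 355i cm-1.

Take the boron-carbon bond. The finished bond has C7-B8 at 1.55 Å at the product end of the path. The optimised saddle point has C7-B8 at 1.72 Å at the transition state. The forecast of 1.78 Å for C7-B8 is 0.06 Å longer than the calculated value and counts as a hit.

Now H8 and its new carbon partner. The optimised product has C9-H8 at 1.10 Å at the product end of the path, and the saddle point has C9-H8 at 1.87 Å at the transition state. As for this distance, the forecast of 1.62 Å for C9-H8 is 0.25 Å shorter than the calculated value.

And the bond that breaks? It starts with B8-H8 at 1.21 Å at the reactant end of the path and reaches B8-H8 at 1.26 Å at the transition state.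

Lengths are one measure, and here is the second. Bond orders are Wiberg bond orders in the IAO basis and charges are IAO charges, at B3LYP-D3(BJ)/def2-SVP. The calculation has a bond order of 0.62 for C7-B8 at the transition state, a bond order of 0.12 for C9-H8 and a bond order of 0.75 for B8-H8. The link between the two alkyne carbons stands at a bond order of 2.19 for C7-C9. Counted as progress, C7-B8 has made 56% of its change in bond order, C9-H8 has made 13% of its change in bond order and B8-H8 has made 22% of its change in bond order. The three forming and breaking bonds have made 31% of their change in bond order on average, with a synchronicity of 0.58 at the transition state. On the position of the saddle point, the blind forecast that the transition state would be early holds: the transition state is early.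

Which bond leads? At the transition state, C7-B8 is further along than C9-H8, and C7-B8 is further along than B8-H8 at the transition state. Along the path C9-H8 lags behind C7-B8.

Look next at the motion that carries the system across the saddle point. C9-H8 makes up 91% of the stretching of the three forming and breaking bonds in the imaginary mode, C7-B8 makes up 7% of the stretching of the three forming and breaking bonds in the imaginary mode and B8-H8 makes up 2% of the stretching of the three forming and breaking bonds in the imaginary mode.

What about the frontier orbitals of the separate partners? The calculation offers the HOMO of partner A at -6.2 eV at B3LYP-D3(BJ)/def2-SVP and the LUMO of partner B at -0.7 eV at B3LYP-D3(BJ)/def2-SVP. The gap from the HOMO of partner A to the LUMO of partner B at B3LYP-D3(BJ)/def2-SVP, 5.5 eV, is smaller than the gap from the HOMO of partner B to the LUMO of partner A at B3LYP-D3(BJ)/def2-SVP, 7.5 eV.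

Energies come last, and they need a frame. The level is PBE0-D3(BJ)/def2-SVP//B3LYP-D3(BJ)/def2-SVP in the gas phase and the energies are given in electronic energy, unless something else is named; a barrier is counted from the complex of the two partners. How much does the whole step pay out? Across the step you have a -58.8 kcal/mol reaction energy in electronic energy between the minima at the two ends of the path at PBE0-D3(BJ)/def2-SVP//B3LYP-D3(BJ)/def2-SVP in the gas phase.

And what does it cost to bring the partners into shape? You can count it term by term: the 8.8 kcal/mol of electronic energy to distort partner A, the 20.9 kcal/mol of electronic energy to distort partner B and the electronic interaction energy of -27.5 kcal/mol between them add up to the barrier of 2.2 kcal/mol in electronic energy above the separated molecules at B3LYP-D3(BJ)/def2-SVP in the gas phase.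

Start now from the complex. Here the calculation gives a 0.6 kcal/mol barrier in electronic energy above the complex of the two partners at PBE0-D3(BJ)/def2-SVP//B3LYP-D3(BJ)/def2-SVP in the gas phase. The blind forecast of 9.5 kcal/mol for the barrier in electronic energy above the complex of the two partners at PBE0-D3(BJ)/def2-SVP//B3LYP-D3(BJ)/def2-SVP in the gas phase lies 8.9 kcal/mol over the calculated value. For steps of this kind the more reliable ωB97M-V/def2-TZVP puts the reaction energy about 7 kcal/mol higher than PBE0-D3(BJ)/def2-SVP does, which would make it about -52 kcal/mol for this step. ωB97M-V/def2-TZVP also gives this step a barrier of 4.3 kcal/mol above the separated molecules.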